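Reading the drawing, groups on the reacting atoms: in `FC(F)[C:1]([O:7][CH2:3][CH:9]=[CH2:8])=[S:5]>>FC(F)[C:1](=[O:7])[S:5][CH2:8][CH:9]=[CH2:3]` a difluoromethyl group sits on C1, and C1 is the carbon that carries both O7 and S5. The step drawn here, read from left to right, is a [3,3] rearrangement of an O-allylic thiono compound to the S-allylic thiolo compound, drawn as one step. On the left stands `[CH2:8]=[CH:9][CH2:3][O:7][C:1](=[S:5])C(F)F`, with S5 doubly bonded to C1 and an allyl chain on O7, joined through its methylene carbon C3; C9 is the chain's middle carbon and C8 its terminal methylene. On the right stands `[CH2:3]=[CH:9][CH2:8][S:5][C:1](=[O:7])C(F)F`, with O7 doubly bonded to C1 and the three chain carbons on S5, now joined through C8, so C3 is the terminal methylene. S5-C8 is the new bond, and O7-C3 is lost. C1-O7 rises to a double bond and S5-C1 drops to a single bond. C3-C9 rises to a double bond and C9-C8 drops to a single bond. Both reaction energies are taken between the reactant and the product, each at its lowest located minimum, the reactant side's energy being taken off the product side's; everything here is at B3LYP-D3(BJ)/def2-SVP in the gas phase, the geometries and harmonic frequencies too; in this class one molecule becomes another; free energies are for ideal gases at 298.15 K, each species at 1 atm. The electronic reaction energy of this step, -10.9 kcal/mol, becomes -11.7 kcal/mol in free energy: the correction amounts to -0.8 kcal/mol. -0.1 kcal/mol is the entropy term by itself: with the count of molecules unchanged, translation carries over and rotation nearly so; zero-point energy and thermal enthalpy make up the other -0.7 kcal/mol of the correction. For the 14,077 computed steps of whatever class in which one molecule becomes another, the largest with 26 non-hydrogen atoms, the median correction is 0.0 kcal/mol, four in five from -1.7 kcal/mol to +2.8 kcal/mol; without a class to go by, the estimate is the electronic reaction energy itself, give or take 2.8 kcal/mol. Narrowed to this class (344 counted steps) the median correction is -1.0 kcal/mol and four in five fall between -1.8 kcal/mol and -0.2 kcal/mol; this step's own correction lies inside that range. Knowing the class sharpens the estimate: take 1.0 kcal/mol off the electronic reaction energy of a further step to reach the one in free energy, margin 0.8 kcal/mol, as far as that range reaches from the median; neither margin says how accurate a reaction energy is at this level: each measures the spread of the correction. Here the rule by the count of molecules leaves -10.9 kcal/mol as it stands, and the calculation gives -11.7 kcal/mol: a gap of 0.8 kcal/mol, inside that rule's margin of 2.8 kcal/mol. The class's rule on this step: -10.9 kcal/mol less 1.0 kcal/mol gives -11.9 kcal/mol, 0.2 kcal/mol from the computed -11.7 kcal/mol, inside the class's margin of 0.8 kcal/mol; of the two the class's rule lands nearer.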